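`COC(=O)CC[C:5](=[O:8])[CH2:2][SiH3:9]>>COC(=O)CC[C:5]([O:8][SiH3:9])=[CH2:2]`

`CCC(=O)C[C:5](=[O:8])[CH2:2][SiH3:9]>>CCC(=O)C[C:5]([O:8][SiH3:9])=[CH2:2]`

As drawn, from left to right, either reaction is a 1,3-shift of a silyl group from carbon to oxygen.

Same core in both: a ketone carbon C5, double-bonded to O8, with the methylene C2 on one side and the silyl group, through Si9, sitting on C2. Each reactant is an alpha-silyl ketone, and the other side of C5 carries an unlabelled methylene. The (methoxycarbonyl)methyl member and the propanoyl member have the same reacting atoms: C2, C5, O8 and Si9. In both, Si9-O8 forms and Si9-C2 breaks. C5-O8 drops to a single bond, and C2-C5 rises to a double bond.

Now the one change. It hangs on that unlabelled methylene. In the (methoxycarbonyl)methyl member, this carbon bears a (methoxycarbonyl)methyl group: another methylene ending in a methyl ester. In the propanoyl member, it bears a propanoyl group: a second ketone carbonyl with an ethyl on it. Either way, the changed group sits not on a reacting atom but on a neighbour of one, with the methylene between it and C5. Both products are silyl enol ethers: C2 is a terminal methylene double-bonded to C5, and O8 links C5 to Si9. The changed group stays in its place on the chain.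

One set of geometries, from the gas phase, serves both media; all barriers here are electronic energies from one level, B3LYP-D3(BJ)/def2-SVP; at 1.0 kcal/mol or less a gap counts as too close to call; the zero of both barriers is the reactant at its lowest located minimum.

In the gas phase, the (methoxycarbonyl)methyl member has a barrier of 32.2 kcal/mol and the propanoyl member one of 34.1 kcal/mol; between the two lies a gap of 1.9 kcal/mol, the (methoxycarbonyl)methyl member being the lower.

The barriers in a conductor-like polarizable continuum model of toluene are 32.1 kcal/mol for the (methoxycarbonyl)methyl member and 34.4 kcal/mol for the propanoyl member, a gap of 2.3 kcal/mol with the (methoxycarbonyl)methyl member as the lower.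

Set against the gas phase, the conductor-like model of toluene moves the (methoxycarbonyl)methyl member's barrier by -0.1 kcal/mol and the propanoyl member's by +0.3 kcal/mol: the gap (the propanoyl member's barrier less the (methoxycarbonyl)methyl member's) goes from +1.9 kcal/mol to +2.3 kcal/mol and so moves by 0.4 kcal/mol.

With 150 pairs of 150 reactions of this class counted, the same change of medium moves a barrier by 0.4 kcal/mol in the median and a pair's gap by 0.3 kcal/mol, sizes without sign; eight of ten gaps move by 0.6 kcal/mol or less; 98 of the pairs have a gap that is called in the gas phase: in the conductor-like model of toluene the order is kept in 92 of these, turned round in none and too close to call in 6; this pair is one of those counted.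

If a further pair of this class is in question, what the gap is in the gas phase serves as the estimate in the conductor-like model of toluene, and eight of ten stay within 0.6 kcal/mol of that; a barrier by itself moves by 0.4 kcal/mol in the median, more than a gap (0.3 kcal/mol) but less than twice as far; these numbers are on the change of medium alone, not on how true the continuum model is.

This pair's own move of the gap, 0.4 kcal/mol, lies within the 0.6 kcal/mol that covers eight cases of ten; and the order stands: the lower barrier is the (methoxycarbonyl)methyl member's in the gas phase and in the conductor-like model of toluene.

How often such an estimate holds was counted on some computed cases of the class; for further cases it may hold less often.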